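`[CuH:3]<-1<-2(<-[P:5](C)(c3c([P]2(C)C)cccc3)C)<-[CH:4](C(=O)NCc2c(cccc2)NC(CSc2[nH]c3ncccc3n2)=O)=[CH2:1]1`

A: The organic partner is an acrylamide, held side-on on Cu3 through its alkene carbons C4 and C1. C4 carries the amide carbonyl, and C1 is the terminal methylene carbon.

B: Its amide nitrogen bears a benzyl group, whose benzene ring holds a second amide, and that chain ends at sulfur on a fused nitrogen ring system. Here is the whole step: `[CuH:3]<-1<-2(<-[P:5](C)(c3c([P]2(C)C)cccc3)C)<-[CH:4](C(=O)NCc2c(cccc2)NC(CSc2[nH]c3ncccc3n2)=O)=[CH2:1]1>>[Cu:3]<-1([C@@H:4]([CH3:1])C(=O)NCc2ccccc2NC(=O)CSc2nc3cccnc3[nH]2)<-[P](C)(c2c([P:5]1(C)C)cccc2)C`. The drawing shows an insertion of an alkene into a copper-hydrogen bond that leaves copper on the inner carbon.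

A: What else sits on the metal, besides H3 and the alkene?

B: In the starting complex Cu3 carries bis(dimethylphosphino)benzene.

A: Which atoms move?

B: By the drawing, C1-H3 forms, and Cu3-H3 and Cu3-C1 break.

A: Which way does the hydrogen add?

B: The direction of addition was set by the drawing and not chosen by the calculation, and the direction with Cu3 on C1 is not covered here.

A: Was any other group of the molecule tried?

B: No other reactive group of the molecule was tested.

A: And the spin state?

B: All three points were treated as singlets.

A: Now the shapes.

B: A neural network potential named OrbMol v2 yielded both geometries and energies; OrbMol v2 aims to copy ωB97M-V/def2-TZVPD, and a small network trained at this level on similar steps corrected energies and geometries alike.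

A: Start with the metal and its hydrogen.

B: Cu3-H3 is 1.57 Å both in the starting form and at the top of the barrier. Cu3-C1 passes from 2.08 Å in the starting form to 2.05 Å at the top of the barrier and to 2.86 Å in the final form.

A: And the alkene carbons?

B: In the starting form C4-C1 is 1.38 Å, at the top of the barrier 1.42 Å, in the final form 1.53 Å. C1-H3 moves from 1.81 Å at the top of the barrier to 1.09 Å in the final form.

A: What holds the metal in the product?

B: In the final form Cu3-C4 stands at 2.03 Å. Cu3-P5 is 2.27 Å at the top of the barrier and 2.33 Å in the final form.

A: On to the energies.

B: Numbers mean gas-phase electronic energy, counted from the starting minimum. The step opens with a climb of 2.5 kcal/mol to the saddle point. One initial conformer underlies the barrier.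

A: And the overall balance?

B: The end lies 24.9 kcal/mol below the start. The final form then faces an activation barrier of 27.4 kcal/mol for the way back.

A: How far can we trust these figures?

B: One barrier of the step, forward or back, is near the error of the method. Electronic energies contain no zero-point energy, and a hydrogen moves in this step.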